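The forecaster in this case saw the structures, the bonds that change, the level, the medium and the question asked. It saw no number of the calculation: no energy, no length, no bond order. Its reasoning can therefore be set beside the calculation one item at a time.

The step as drawn is `CCC[C:9]1=[C:6](C(=O)OC)[C:3](=[O:1])[C:10](=[O:4])[N:2]1C>>CCC/[C:9]([C:6](C(=O)OC)=[C:3]=[O:1])=[N:2]\C.[C-:10]#[O+:4]`. The step drawn here, read from left to right, is a loss of carbon monoxide from a pyrrole-2,3-dione to an imidoylketene.

The reactant is a five-membered ring of N2, C9, C6, C3 and C10. C3 carries O1 and C10 carries O4, so the ring holds two adjacent carbonyl groups. The ester group stands on C6, the propyl group on C9 and the methyl group on N2, and C6 and C9 are joined by the ring's double bond. Two bonds break, N2-C10 and C10-C3, and C10 leaves with O4 as carbon monoxide. The remaining four ring atoms open into a chain, with N2 still bonded to C9 and C3 still bonded to C6. In that chain C6-C9 drops to a single bond, while N2-C9 and C3-C6 each rise to a double bond; in the departing carbon monoxide C10-O4 rises to a triple bond. The drawn product is thus a ketene at C3, joined through C6 to an imine at C9.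

The forecaster reasoned that the two breaking bonds would differ. It reasoned that a bond between two carbonyl carbons would be intrinsically weak, and it expected C10-C3 to stretch furthest. The forecaster pictured N2-C10 as an amide bond strengthened by the nitrogen lone pair, and it expected that bond to be only modestly elongated at the saddle point. It reasoned that N2-C10 would resist until C10 had started to take on the character of carbon monoxide. The forecaster reasoned that the step would be close to neutral in enthalpy or somewhat uphill, and it expected a late transition state. The forecaster reasoned that this step would require heating, and it inferred a figure for the free-energy barrier from that.

The path itself comes next. The path has a single stage. Its saddle point has a single imaginary frequency of 242i cm-1. Within that mode the two breaking bonds divide the motion: of the stretching of the two breaking bonds in the imaginary mode, N2-C10 makes up 40%, and of the stretching of the two breaking bonds in the imaginary mode, C10-C3 makes up 60%.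

The lengths follow, beginning with the bond to nitrogen. The optimised structures have N2-C10 measuring 1.40 Å at the reactant end of the path and N2-C10 measuring 2.08 Å at the transition state. The forecast of 1.72 Å for N2-C10 came out 0.36 Å too short. The carbon-carbon bond is the other length in question. Here the path runs from C10-C3 measuring 1.57 Å at the reactant end of the path to C10-C3 measuring 2.32 Å at the transition state. The forecast of 2.20 Å for C10-C3 came out 0.12 Å too short, which counts as a hit.

With the geometry in hand, the question turns to energy. Unless something else is named, an energy here is a free energy (low modes after Grimme, 1 atm) at ωB97M-V/def2-TZVP on geometries from B3LYP-D3(BJ)/def2-SVP in the gas phase, and a barrier is counted from the reactant at its lowest located minimum. Between the two sides of the step, the calculation gives a reaction energy of 14.3 kcal/mol in free energy (low modes after Grimme, 1 atm) between the separate, relaxed molecules of the two sides at ωB97M-V/def2-TZVP//B3LYP-D3(BJ)/def2-SVP in the gas phase. The climb to the saddle point comes to a 40.5 kcal/mol barrier in free energy (low modes after Grimme, 1 atm) above the reactant at its lowest located minimum at ωB97M-V/def2-TZVP//B3LYP-D3(BJ)/def2-SVP in the gas phase. The blind forecast of 37.0 kcal/mol for the barrier in free energy (low modes after Grimme, 1 atm) above the reactant at its lowest located minimum at ωB97M-V/def2-TZVP//B3LYP-D3(BJ)/def2-SVP in the gas phase came out 3.5 kcal/mol too low.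

Bond orders and charges come next. The bond orders are of Wiberg's kind, in the IAO basis and the charges are IAO charges, at B3LYP-D3(BJ)/def2-SVP. The bond order of N2-C10 at the transition state, 0.33, is larger than that of C10-C3, 0.21. Along the chain the optimised structure has an N2-C9 bond order of 1.71 at the transition state and a C6-C9 bond order of 1.09, with a C3-C6 bond order of 1.41 alongside. The two carbon-oxygen bonds show a C10-O4 bond order of 2.31 and a C3-O1 bond order of 2.08. The departing carbon runs from 0.38 e on C10 at the reactant end of the path to 0.15 e on C10 at the transition state. The nitrogen runs from -0.15 e on N2 at the reactant end of the path to -0.23 e on N2 at the transition state. The carbon that keeps its oxygen runs from 0.31 e on C3 at the reactant end of the path to 0.48 e on C3 at the transition state.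

The remaining question is how far the two breaking bonds have come. N2-C10 has covered 71% of the way to its product bond order, and C10-C3 has covered 76% of the way to its product bond order. On average the two breaking bonds stand at 73% of their change in bond order. As to where the saddle point lies along the path, the blind forecast that the transition state would be late holds: this is a late transition state.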